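Student: In `[CH:9]#[N+:8][CH2-:2].C/[CH:4]=[CH:7]/C=O>>C[C@@H:4]1[CH:9]=[N:8][CH2:2][C@H:7]1C=O`, which bonds have to be made and broken, and how high is the barrier?

Tutor: Start with the labels. Two bonds have to be made: C9-C4 and C2-C7. Nothing has to be broken outright. Every atom keeps the neighbours it has in the reactants, and each new bond joins a carbon of one partner to a carbon of the other. C4-C7 is the double bond of the aldehyde partner, and it drops to a single bond.

Now look at what each partner brings. One partner is a nitrile ylide, a chain of three heavy atoms with C9 at one end, N8 in the middle and C2 at the other end. C9 carries one hydrogen and is triply bonded to N8. N8 bears a formal positive charge, and C2, a methylene end, bears a formal negative charge. The other partner is a four-carbon aldehyde: C4 bears the methyl group, C7 bears the aldehyde group, and a double bond joins them.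

The two ends of the chain reach the two ends of that double bond. The labels tell us which end goes where: C9 meets C4, the carbon with the methyl group, and C2 meets C7, the carbon with the aldehyde group.

Next, walk round the product. The product as drawn holds a five-membered ring. Its atoms run C4, C9, N8, C2, C7 and back to C4. The triple bond of the ylide stands there as a carbon-nitrogen double bond, and the carbon-oxygen double bond of the aldehyde group is drawn unchanged. N8 carries no formal charge in the product, and neither does C2. C9 keeps its hydrogen, C2 keeps both of its hydrogens, and C4 and C7 each keep theirs. C4 and C7 are both stereocentres in the product as drawn. C9-C4 and C2-C7 form in the same step, and in the transition state of this step the aldehyde carbonyl group lies s-trans to the reacting C4-C7 double bond.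

No structure was relaxed in a solvent: each number there rests on single points at the gas-phase geometries and is set against the gas phase; energies are electronic, at B3LYP-D3(BJ)/def2-SVP, the barrier counted from the complex of the two partners; 0.5 kcal/mol or less counts as about the same. The calculation gives this step a barrier of 6.7 kcal/mol in the gas phase. Acetonitrile lowers the barrier by 1.8 kcal/mol in the conductor-like model and lowers it by 1.3 kcal/mol in SMD. Toluene lowers the barrier by 0.9 kcal/mol in the conductor-like model and lowers it by 0.8 kcal/mol in SMD. In the conductor-like model the barrier comes out 0.9 kcal/mol lower in acetonitrile than in toluene. By charge is meant the IAO charge. The labelled atoms are C9, N8 and C2 of the ylide and C4 and C7 of the aldehyde partner: C9-C4 and C2-C7 form at them, and C4-C7 drops to a single bond. Signs aside, the labelled atoms bear 0.13 e less charge at the transition state than at the reactant end of the path. Take 100 steps computed alike whose labelled atoms bear over 0.10 e less charge, signs aside, at the transition state: acetonitrile in the conductor-like model lowers the barrier in 31 of them, leaves it about the same in 36 and raises it in 33; this step is among the 31 with the lower barrier; in SMD acetonitrile lowers this step's barrier.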